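The forecaster thought of a retro-ene fragmentation as soon as it saw the structures. I start where it did, with `[H]/N=[C:8](\[N:3]=[CH:5]/O)[CH:9](N)[NH2:1]` and nothing else. I trace the atoms. H1 sits on N1. N1 is bonded to C9. C9 is bonded to C8. C8 is bonded to N3, and N3 to C5. That is a chain of six atoms, and when H1 reaches C5 the chain is a ring. The products are `[H]/[N:1]=[CH:9]/N` and `N=[C:8]=[N:3][CH2:5]O`. I commit to the bookkeeping. C5-H1 forms. N1-H1 breaks. C9-C8 breaks. C9-N1 rises to a double bond. C8-N3 rises to a double bond. C5-N3 drops to a single bond. Six bonds, six atoms, one ring.

Now the forecaster's reasoning. It reasoned that the two nitrogen substituents on C9 should stabilise the fragment that leaves. It thought that the second amino group would ease the making of the new double bond at C9. It argued that C8 would end as the middle carbon of a cumulene, which it judged a comfortable place to end. It pictured C5 as a carbon ready to accept H1, since it thought the hydroxyl group would pull electrons from it. The forecaster concluded that the fragmentation should cost less than the same step in a plain hydrocarbon. For the geometry, it expected the hydrogen roughly midway between N1 and C5, and it expected the carbon-carbon bond to be stretched but still partly there. It assumed that making and breaking would both be about midway, so it expected a central transition state.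

I go to the geometry next. I take the carbon-carbon bond, with C9-C8 measuring 1.55 Å at the reactant end of the path as the starting value. The calculation gives C9-C8 measuring 2.28 Å at the transition state. On this distance, the forecast of 2.10 Å for C9-C8 is 0.18 Å shorter than the calculated value.

Then the hydrogen. It starts with N1-H1 measuring 1.02 Å at the reactant end of the path. At the saddle point the calculation gives N1-H1 measuring 1.12 Å at the transition state and C5-H1 measuring 1.65 Å. That puts the hydrogen nearer to N1 than the forecaster's guess of roughly midway. On the new bond to C5, the forecast of 1.42 Å for C5-H1 is 0.23 Å shorter than the calculated value.

Lengths are one gauge. Bond orders are another, and I need a convention for them: the bond orders are of Wiberg's kind, in the IAO basis and the charges are IAO charges, at B3LYP-D3(BJ)/def2-SVP. I go bond by bond. The calculation finds that C9-C8 has covered 74% of the way to its product bond order at the transition state. For the hydrogen's old bond, N1-H1 has covered 27% of the way to its product bond order. For its new bond, C5-H1 has covered 24% of the way to its product bond order. Against the guess that making and breaking would both be about midway, C9-C8 has gone further, and N1-H1 and C5-H1 less far. The remaining three bonds of the ring show a C9-N1 bond order of 1.36, a C8-N3 bond order of 1.68 and a C5-N3 bond order of 1.32. Setting the two breaking bonds side by side, the bond order of N1-H1 at the transition state, 0.68, is larger than that of C9-C8, 0.23. As for the sequence, along the path C5-H1 lags behind C9-C8, and along the path N1-H1 lags behind C9-C8. The calculation also gives a synchronicity of 0.61 at the transition state. Still, along the path the bonds change in one stage.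

I check the charge where the hydrogen arrives. The calculation puts 0.22 e on C5 at the reactant end of the path and -0.01 e on C5 at the transition state. The hydrogen itself carries 0.23 e on H1 at the reactant end of the path and 0.23 e on H1 at the transition state.

Where does the saddle point stand on the way from reactant to products? By the calculation, on average the three forming and breaking bonds stand at 42% of their change in bond order. On the position, the blind forecast that the transition state would be central holds: the saddle point is central.

Now the energies. I fix the convention: unless something else is named, an energy here is an electronic energy at ωB97M-V/def2-TZVP on geometries from B3LYP-D3(BJ)/def2-SVP in the gas phase, and a barrier is counted from the minimum at the reactant end of the path. The two ends of the path are separated by a reaction energy of 4.0 kcal/mol in electronic energy between the minima at the two ends of the path at ωB97M-V/def2-TZVP//B3LYP-D3(BJ)/def2-SVP in the gas phase. How high is the climb? I look at the method used for the geometry, where the calculation gives a barrier in electronic energy above the minimum at the reactant end of the path at B3LYP-D3(BJ)/def2-SVP in the gas phase that comes to 43.2 kcal/mol. A second functional on the same geometries gives a barrier in electronic energy above the minimum at the reactant end of the path at M06-2X/def2-TZVP//B3LYP-D3(BJ)/def2-SVP in the gas phase that comes to 51.7 kcal/mol. The third gives a barrier in electronic energy above the minimum at the reactant end of the path at ωB97M-V/def2-TZVP//B3LYP-D3(BJ)/def2-SVP in the gas phase that comes to 54.9 kcal/mol. On the barrier, the blind forecast of 37.0 kcal/mol for the barrier in electronic energy above the minimum at the reactant end of the path at ωB97M-V/def2-TZVP//B3LYP-D3(BJ)/def2-SVP in the gas phase lies 17.9 kcal/mol under the calculated value.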